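`Cl[C:4](=[CH2:6])[CH:7]=[O:1].C1C[CH:8]=[CH:9]O1>>Cl[C:4]1=[CH:7][O:1][C@H:8]2CCO[C@H:9]2[CH2:6]1`

`F[C:4](=[CH2:6])[CH:7]=[O:1].C1C[CH:8]=[CH:9]O1>>F[C:4]1=[CH:7][O:1][C@@H:8]2CCO[C@@H:9]2[CH2:6]1`

Read from left to right, both reactions drawn here are of one class: each is a hetero-Diels-Alder reaction of a heterodiene with an alkene.

In both the chloro member and the fluoro member, the alkene is one and the same molecule, a dihydrofuran: a five-membered ring with a double bond between C9 and C8, in which C9 carries the ring oxygen. The heterodiene in each is a halogenated propenal: the carbonyl group C7-O1 is attached through C7 to C4, and C4 is joined by a double bond to the methylene end C6. Two bonds form: C6-C9, joining the methylene end to the alkene carbon that carries the ring oxygen, and O1-C8, joining the carbonyl oxygen to the other alkene carbon. No connection between atoms is lost. C6-C4, C7-O1 and C9-C8 each drop to a single bond, and C4-C7 rises to a double bond. The one change between the members is the halogen on C4: chlorine in the chloro member, fluorine in the fluoro member. C4 forms neither new bond; it stands next to C6, one end of C6-C9. Each product is bicyclic: a six-membered ring of O1, C7, C4, C6, C9 and C8, which keeps the halogen on C4, is fused along C9-C8 to the five-membered ring of the former dihydrofuran.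

The two barriers have the same kind of zero: the separated molecules; electronic energy and the gas phase apply to every barrier here; two barriers that lie 1.0 kcal/mol or less apart count as too close to call; both levels use one set of geometries, optimised at B3LYP-D3(BJ)/def2-SVP. Each member's transition state is the endo one; the exo paths are not compared here.

At B3LYP-D3(BJ)/def2-SVP one finds a barrier of 17.3 kcal/mol for the chloro member and of 19.8 kcal/mol for the fluoro member, a gap of 2.5 kcal/mol with the chloro member as the lower.

The chloro member comes to a barrier of 25.0 kcal/mol at ωB97M-V/def2-TZVP, the fluoro member to one of 27.9 kcal/mol; the gap is 2.9 kcal/mol, and the lower barrier is the chloro member's.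

The barriers move by +7.7 kcal/mol for the chloro member and by +8.1 kcal/mol for the fluoro member between B3LYP-D3(BJ)/def2-SVP and ωB97M-V/def2-TZVP; the fluoro member's barrier less the chloro member's makes a gap of +2.5 kcal/mol before the change and of +2.9 kcal/mol after, a move of 0.4 kcal/mol.

For the 110 pairs counted in this class, which 138 reactions make up, barriers move by 7.1 kcal/mol in the median, gaps by 0.3 kcal/mol, each taken without its sign; in eight of ten pairs the gap moves by 0.5 kcal/mol at most; of the 65 pairs whose gap is called at B3LYP-D3(BJ)/def2-SVP, the order at ωB97M-V/def2-TZVP is the same in 60, the reverse in none and too close to call in 5; the class's count takes in this pair too.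

If a further pair of this class is in question, the gap at ωB97M-V/def2-TZVP is estimated as the gap at B3LYP-D3(BJ)/def2-SVP, plus or minus 0.5 kcal/mol in eight cases of ten; against a gap's 0.3 kcal/mol, a barrier's own median move is 7.1 kcal/mol: twice as much or more; the 0.5 kcal/mol comes from the spread of the gaps' moves and says nothing of the error of either level.

The gap of this pair moves by 0.4 kcal/mol, which lies within the 0.5 kcal/mol that covers eight cases of ten; and the order stands: the lower barrier is the chloro member's at B3LYP-D3(BJ)/def2-SVP and at ωB97M-V/def2-TZVP.

How often such an estimate holds was counted on some computed cases of the class; for further cases it may hold less often.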